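Notes for later, one step only. I start at the reactant end of the path, with every bond as drawn on the left side of `C[S:4]Cc1cccc(Cl)c1.[CH3:5][Br:3]>>C[S@@+:4](Cc1cccc(Cl)c1)[CH3:5].[Br-:3]`. That side has two separate molecules. S4 is a sulfur with two carbon neighbours, a methyl group and a methylene group, and the methylene carries a six-membered ring with one chlorine on it. S4 has no formal charge. C5 is the carbon of the other molecule, joined to three hydrogens and to Br3. S4 and C5 belong to different molecules, so the two atoms share no bond on this side.

The step drawn here, read from left to right, is a bimolecular alkylation of a sulfide by an alkyl halide to a sulfonium salt.

Reading across the arrow, two bonds change: S4-C5 forms, and C5-Br3 breaks. On the right, S4 has three carbon neighbours and a positive formal charge, and Br3 stands alone as an anion with a negative formal charge. The methyl group and the methylene group stay on S4, and the ring and its chlorine are drawn the same on both sides. C5 keeps its three hydrogens and swaps one partner, Br3, for another, S4.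

Along the path the bonds change in one stage.

Conventions for everything below: energies are given in electronic energy at B3LYP-D3(BJ)/ma-def2-SVP (with p functions on hydrogen) in a conductor-like polarizable continuum model of acetonitrile, unless something else is named, and a barrier is counted from the complex of the two partners; the geometries were optimised in that medium too. For the bonds, the bond orders are of Wiberg's kind, in the IAO basis.

The atoms to watch along the path are S4, C5 and Br3, and the two bonds to read are the two on the list above. Take S4-C5 and C5-Br3 here: 2% into the stretch of the path in which the bonds change, the electronic energy at B3LYP-D3(BJ)/ma-def2-SVP (with p functions on hydrogen) in a conductor-like polarizable continuum model of acetonitrile stands at 4.5 kcal/mol above the complex of the two partners; S4-C5 is 2.92 Å long (bond order 0.05), C5-Br3 is 2.00 Å long (0.94).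

Where does the transition state lie? The transition state comes at 49% of the stretch of the path in which the bonds change.

How high is that saddle point? The climb comes out as a barrier of 14.9 kcal/mol in electronic energy above the complex of the two partners at B3LYP-D3(BJ)/ma-def2-SVP (with p functions on hydrogen) in a conductor-like polarizable continuum model of acetonitrile. Right beside it stands a barrier of 20.3 kcal/mol in electronic energy above the complex of the two partners at ωB97M-V/def2-TZVP//B3LYP-D3(BJ)/ma-def2-SVP (with p functions on hydrogen) in a conductor-like polarizable continuum model of acetonitrile.

How far have the bond changes come at that transition state? Judged by how far the bond changes have come at the transition state, 46% on average (under 40% early, over 60% late), the transition state is central; the per cent of the stretch says where it lies on the way, which is another measure.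

Next point, with S4-C5 and C5-Br3 again: 96% into the stretch of the path in which the bonds change, the electronic energy at B3LYP-D3(BJ)/ma-def2-SVP (with p functions on hydrogen) in a conductor-like polarizable continuum model of acetonitrile stands at 1.2 kcal/mol below the complex of the two partners; S4-C5 is 1.92 Å long (bond order 0.91), C5-Br3 is 2.92 Å long (0.06).

The point at 96% of that stretch is not the path's end: its energy stands 7.9 kcal/mol above the minimum at the product end of the path. The calculation gives a -9.1 kcal/mol reaction energy in electronic energy between the minima at the two ends of the path at B3LYP-D3(BJ)/ma-def2-SVP (with p functions on hydrogen) in a conductor-like polarizable continuum model of acetonitrile.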